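How far does the barrier of this step differ from one level of theory to another when the structures stay the same?

Start with the ring in which the bonds change, and look for it in the reaction as drawn: `c1csc([C:8]#[N+:1][O-:7])c1.C[C:4](CC#N)=[CH2:9]>>C[C@:4]1(CC#N)[O:7][N:1]=[C:8](c2cccs2)[CH2:9]1`. At the saddle point the reacting atoms C8, N1, O7, C4 and C9 form a ring of five atoms. Now read the two molecules that supply them. In the first, C8 carries a thiophene ring and is triply bonded to N1, and N1 in turn bears O7; the formal charges are plus on N1 and minus on O7. In the second, C4 carries a methyl group and a cyanomethyl group, and a double bond joins it to the methylene end, C9. Two bonds must form: C8-C9 and O7-C4. C9-C4 drops to a single bond. C8-N1 is drawn triple on the reactant side and double on the product side. In the product, O7, N1, C8, C9 and C4 are closed into one ring, and C4 still holds its methyl and cyanomethyl groups.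

The step drawn here, read from left to right, is a 1,3-dipolar cycloaddition of a nitrile oxide to an alkene.

The saddle point and the minima on both sides were optimised at B3LYP-D3(BJ)/def2-SVP, and every other level here is a single point on those geometries. That leaves some questions open. How far does each other level stand from the geometry's own level? How high is the barrier at each of them? What reaction energy belongs to each?

For all that comes next, energies are given in electronic energy at B3LYP-D3(BJ)/def2-SVP in the gas phase and a barrier is counted from the separated molecules, unless something else is named.

Take the shifts one level at a time. Begin with the level that carries the same basis set as the geometry's own: with B3LYP-D3(BJ)/def2-SVP as the reference, B3LYP/def2-SVP//B3LYP-D3(BJ)/def2-SVP gives a barrier, counted from the separated molecules, that is 7.2 kcal/mol higher, in electronic energy in the gas phase. Then comes a change of basis set: with B3LYP-D3(BJ)/def2-SVP as the reference, B3LYP/6-31G(d)//B3LYP-D3(BJ)/def2-SVP gives a barrier, counted from the separated molecules, that is 5.4 kcal/mol higher, in electronic energy in the gas phase (this shift includes the effect of dropping the dispersion correction). The last level has another functional and another basis set: with B3LYP-D3(BJ)/def2-SVP as the reference, ωB97X-D/6-311+G(d,p)//B3LYP-D3(BJ)/def2-SVP gives a barrier, counted from the separated molecules, that is 4.7 kcal/mol higher, in electronic energy in the gas phase.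

Now the barriers themselves. The reference level gives a 7.8 kcal/mol barrier above the separated molecules, in electronic energy at B3LYP-D3(BJ)/def2-SVP in the gas phase. In the same order as the shifts, the calculation opens with a 15.0 kcal/mol barrier above the separated molecules, in electronic energy at B3LYP/def2-SVP//B3LYP-D3(BJ)/def2-SVP in the gas phase. Next stands a 13.2 kcal/mol barrier above the separated molecules, in electronic energy at B3LYP/6-31G(d)//B3LYP-D3(BJ)/def2-SVP in the gas phase. The series closes with a 12.5 kcal/mol barrier above the separated molecules, in electronic energy at ωB97X-D/6-311+G(d,p)//B3LYP-D3(BJ)/def2-SVP in the gas phase.

The reaction energies remain, taken in the same order. The reference level gives a -47.1 kcal/mol reaction energy between the separate, relaxed molecules of the two sides, in electronic energy at B3LYP-D3(BJ)/def2-SVP in the gas phase. The step then comes out with a -39.7 kcal/mol reaction energy between the separate, relaxed molecules of the two sides, in electronic energy at B3LYP/def2-SVP//B3LYP-D3(BJ)/def2-SVP in the gas phase. Next stands a -44.0 kcal/mol reaction energy between the separate, relaxed molecules of the two sides, in electronic energy at B3LYP/6-31G(d)//B3LYP-D3(BJ)/def2-SVP in the gas phase. The series closes with a -51.8 kcal/mol reaction energy between the separate, relaxed molecules of the two sides, in electronic energy at ωB97X-D/6-311+G(d,p)//B3LYP-D3(BJ)/def2-SVP in the gas phase.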